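`O(c1ccc(F)cc1C[C@:4]([C@H:2]1[O:6][CH2:3][CH2:7][NH:1][CH2:8]1)(O)C1CCCC1)C`

I start with the rings. A benzene ring, a cyclopentane ring and a morpholine ring all meet at the same carbon, C4. The benzene ring reaches C4 through a methylene link and carries a methoxy group and a fluorine. The cyclopentane ring sits directly on C4, beside a hydroxyl group. The morpholine ring joins C4 through its C2. Here is the molecule: `O(c1ccc(F)cc1C[C@:4]([C@H:2]1[O:6][CH2:3][CH2:7][NH:1][CH2:8]1)(O)C1CCCC1)C`

The step is a morpholine ring passing out of its chair. I walk around the moving part: C2-C8-N1-C7-C3-O6, and O6 bonds back to C2. Both geometries and energies are those of OrbMol v2, a neural network potential. I look at what sits on this ring. C2 holds the whole side chain through C4. N1 is a secondary amine and holds H1. C3, C7 and C8 are bare methylene carbons, and O6 faces N1 across the ring.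

Which way do C4 and H1 point at the start, axial or equatorial? C4 on C2 is equatorial and H1 on N1 is axial in the starting chair. What shape does the ring reach? A chair stands at the start and a boat-like form at the end. How pyramidal does N1 stay along the way? At the top the sum of the three bond angles at N1 comes to 329°; it is about 330° in the chair and about 330° in the boat-like form. How deep is the pucker at each point? The ring's puckering amplitude goes from 0.55 Å in the chair to 0.54 Å at the top and to 0.72 Å in the boat-like form.

Now I turn to the energies. The zero is the starting form, with gas-phase electronic energy, if nothing else is said. The step costs a barrier of 9.4 kcal/mol in electronic energy. A single initial conformer underlies the barrier. Beside it I write down 9.7 kcal/mol as the free energy of activation at 298 K (low modes after Grimme). The potential approximates ωB97M-V with def2-TZVPD. The end lies 5.9 kcal/mol above the start in electronic energy. In free energy at 298 K the end lies at 6.1 kcal/mol against the start. I also note a return barrier of 3.5 kcal/mol in electronic energy. The other chair lies beyond this step and was left out.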